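I start with the drawing. `c1ccc([C@H]2CC[C@@H](O[CH2:1][C@@H:2]3[NH:8][CH2:5][CH2:7][CH2:4][C@@H:6]3[NH:3]S(=O)(C)=O)CC2)cc1` I walk in from the methyl end. A methyl group sits on a sulfonyl group, and that sulfur carries N3. N3 hangs on C6, and C6 is a ring carbon. What happens here is a piperidine ring leaving its chair. I trace that ring by its bonds: C6-C2, C2-N8, N8-C5, C5-C7, C7-C4, C4-C6. This ring is the moving part. Its nitrogen is N8, a secondary amine carrying H8. C2 and C6 are neighbours, and each carries a substituent. Both are stereocentres, and the drawing fixes their configuration. On C2 sits C1, a methylene group bonded to an ether oxygen. That oxygen leads to a cyclohexane ring, and a phenyl group sits on the opposite carbon of the cyclohexane. C5, C7 and C4 carry hydrogens alone. No bond forms or breaks along this step, and start and end are drawn alike. The whole matter is shape.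

I need a source for the shapes and energies. The source of the geometries and energies is a neural network potential named OrbMol v2. The drawing leaves several things open, and I put them to myself. How do the groups stand on the ring at the start? Where does the ring go? Does N8 change its shape along the way? How deep is the pucker at each point? What does the step cost?

I take the start first. The chair is the one in which N3 on C6 is equatorial, C1 on C2 is axial and H8 on N8 is axial. Whether this chair is the lower of the two was not computed. Now the path. The ring begins as a chair and finishes as a boat-like form. I look at the nitrogen. The sum of the three bond angles at N8 is about 335° in the chair, 336° at the transition state and about 335° in the boat-like form. I look at the whole ring. In the chair the total pucker of the ring is 0.54 Å, at the transition state 0.56 Å, in the boat-like form 0.76 Å. The potential was built to copy ωB97M-V in def2-TZVPD. Now I turn to the energies. Barriers count from the starting minimum, in gas-phase electronic energy. On the way up I read a barrier of 9.1 kcal/mol. A single initial conformer underlies the barrier. I note the end of the path. The step ends 4.0 kcal/mol above its start. The same profile gives a barrier of 5.1 kcal/mol for the way back. I stop my walk here. The step ends before the other chair, which was not computed.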